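`C[Si:4](C)(C)[C@H:6]1[CH:5]=[CH:1][CH:3]=[C:7]1C(=O)C(F)(F)F>>C[Si:4](C)(C)[C:7]1(C(=O)C(F)(F)F)[CH:6]=[CH:5][CH:1]=[CH:3]1`

`C[Si:4](C)(C)[C@@H:6]1[CH:5]=[CH:1][CH:3]=[C:7]1c1ccco1>>C[Si:4](C)(C)[C:7]1(c2ccco2)[CH:6]=[CH:5][CH:1]=[CH:3]1`

Each of the two reactions drawn here, read from left to right, is a [1,5]-sigmatropic shift of a silyl group around a cyclopentadiene ring.

Same in both reactions: a cyclopentadiene ring of five carbons, with a trimethylsilyl group on its one saturated carbon, which also holds one hydrogen. By labels, C6 is that saturated carbon, and the ring runs on through C5, C1, C3 and C7 and back to C6. The reactants have their double bonds between C5 and C1 and between C3 and C7.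

For the trifluoroacetyl member and the 2-furyl member alike, Si4-C7 forms and Si4-C6 breaks, so the silicon changes from C6 to its ring neighbour C7. Within the ring, C6-C5 rises to a double bond, C3-C1 rises to a double bond, C7-C3 drops to a single bond and C1-C5 drops to a single bond.

The one thing that differs is the group on C7. In the trifluoroacetyl member, C7 is joined to a ketone carbonyl carbon that carries a trifluoromethyl group on its other side. In the 2-furyl member, C7 is joined to a furan ring, through the furan carbon next to the furan oxygen. Either way, the group stands directly on an atom that gains a bond, and that atom neighbours C6, which loses one.

Each product is again a cyclopentadiene. Its saturated ring carbon is now C7, bearing both Si4 and the varied group, and C6 is a doubly bonded ring carbon with one hydrogen.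

Both members' barriers are counted from the reactant at its lowest located minimum; the geometries come from the gas phase for both media; electronic energy and the level B3LYP-D3(BJ)/def2-SVP apply to every barrier here; two barriers that lie 1.0 kcal/mol or less apart count as too close to call.

In the gas phase one finds a barrier of 16.3 kcal/mol for the trifluoroacetyl member and of 17.4 kcal/mol for the 2-furyl member: the trifluoroacetyl member has the lower barrier, by 1.1 kcal/mol.

In a conductor-like polarizable continuum model of acetonitrile the calculation gives 16.6 kcal/mol for the trifluoroacetyl member and 17.4 kcal/mol for the 2-furyl member; with 0.8 kcal/mol between the two, the barriers are too close to call.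

With the change of medium the trifluoroacetyl member's barrier moves by +0.3 kcal/mol and the 2-furyl member's by 0.0 kcal/mol; the gap, the 2-furyl member's barrier less the trifluoroacetyl member's, goes from +1.1 kcal/mol to +0.8 kcal/mol: a move of 0.3 kcal/mol.

Across 132 counted pairs of 107 reactions in this class, the sizes of the moves have these medians: 0.1 kcal/mol for a barrier, 0.2 kcal/mol for a gap; for eight of ten gaps the move is 0.5 kcal/mol or less; the order that is called in the gas phase, in 98 pairs, stands in the conductor-like model of acetonitrile in 95, is turned round in none and is too close to call in 3; this pair is among those counted.

When a further pair of the class is taken up, the gap in the conductor-like model of acetonitrile is estimated as the gap in the gas phase, plus or minus 0.5 kcal/mol in eight cases of ten; a barrier's own median move, 0.1 kcal/mol, does not exceed a gap's 0.2 kcal/mol; what is counted is what the change of medium does to a pair's gap, not the error of the continuum model.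

With 0.3 kcal/mol, the move of this pair's gap lies within the allowance of 0.5 kcal/mol; the order of the two is called in the gas phase and too close to call in the conductor-like model of acetonitrile.

How often such an estimate holds was counted on some computed cases of the class; for further cases it may hold less often.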